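Bonds to start with: `[H]/N=[CH:9]/[CH3:13].C[NH:10][CH:2]=[O:11]>>N=[C:9]=[CH2:13].C[NH:10][CH2:2][OH:11]` is the first reaction and `C=[N:15][CH:6]=C.N#[C:3][NH:12]N>>C=[N:15][C:3]#N.C=[CH:6][NH:12]N` is the second reaction. In the drawing of the imine and the amide, C2-H9 and O11-H13 form, while C9-H9 and C13-H13 break. That makes two bonds made and two bonds lost, and all four end at a hydrogen atom. In the drawing of the azadiene and the hydrazine, N12-C6 and C3-N15 form, while C6-N15 and N12-C3 break. Again two bonds are made and two are lost, and here all four join carbon to nitrogen.

Now the molecules, one at a time. The imine is a two-carbon chain: C13 is a methyl carbon joined to C9, and C9 has a double bond to a nitrogen that carries a hydrogen. C9 holds H9, and C13 holds H13 beside two further hydrogens. Its partner is an amide with a methyl group on nitrogen: N10 carries that methyl group and one hydrogen and is joined to C2, and C2 is a formyl carbon with its own hydrogen and a double bond to O11. H9 moves from C9 to C2, and H13 moves from C13 to O11. So the imine hands over two hydrogens, one from each of its carbons, and the amide receives both, one on carbon and one on oxygen. Stripped of these two, the imine ends as a ketenimine. C13-C9 rises to a double bond, so C9 now stands between two double bonds, one to C13 and one to the nitrogen, and holds no hydrogen at all. The nitrogen keeps its hydrogen throughout. The amide ends as a hemiaminal: C2-O11 drops to a single bond, O11 carries the former H13 as a hydroxy group, and C2 carries two hydrogens, the former H9 and the one it had. N10 keeps its methyl group and its hydrogen. At the transition state six of the seven named atoms form a ring, C9, H9, C2, O11, H13 and C13, and N10 stands outside it.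

The azadiene is a chain of four heavy atoms: a methylene carbon with a double bond to N15, then a single bond from N15 to C6, then a double bond from C6 to a terminal methylene, with one hydrogen on C6. So N15 bears a vinyl group whose attachment point is C6. Its partner is a hydrazine with a cyano group: C3 is the cyano carbon, with a triple bond to an unlabelled nitrogen and a single bond to N12, and N12 carries one hydrogen and an amino group. The vinyl group and the cyano group change places. C6-N15 breaks and N12-C6 forms, so the vinyl group goes from N15 to N12. N12-C3 breaks and C3-N15 forms, so the cyano group goes from N12 to N15. Out come a methanimine with a cyano group on its nitrogen and a hydrazine with a vinyl group on N12. Every hydrogen stays on the atom that held it at the start, and the double and triple bonds stay as drawn. At the transition state C6, N15, C3 and N12 form a ring of four atoms.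

Side by side, both drawings run from two molecules to two, each has two bonds made and two lost, and each has a ring of reacting atoms at its transition state. The differences sit in what moves. In the first reaction the heavy atoms keep all their neighbours, hydrogens alone change places, and both travel one way, from the imine to the amide. In the second reaction heavy atoms change neighbours, and traffic runs both ways, each molecule giving up one group and taking up one. The bookkeeping of multiple bonds differs too: the first reaction trades a carbon-oxygen double bond for a carbon-carbon double bond, while the second reaction ends with the same double and triple bonds it started with.

As a pair, one or more of the bonds that form or break in the first reaction end at a hydrogen atom, in the second reaction none does; both start from two molecules and end as two; the two are paired because their electronic barriers lie within 5.0 kcal/mol, their heavy atoms within three, they share no molecule and are not of one class.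

Each barrier is counted from the separated molecules; all stand at ωB97M-V/def2-TZVP on geometries from B3LYP-D3(BJ)/def2-SVP in the gas phase. Zero-point and thermal terms come from a frequency calculation at B3LYP-D3(BJ)/def2-SVP, at 298.15 K. The first reaction's barrier in kcal/mol: electronic energy 73.3; with zero-point energy 69.3; enthalpy 68.7; free energy (harmonic, 1 atm) 80.4; free energy (low modes after Grimme, 1 M) 79.3. From electronic energy to free energy, the second reaction's barrier in kcal/mol reads 68.9 (electronic energy), 69.5 (zero-point energy added), 68.4 (enthalpy), 82.1 (free energy, harmonic, 1 atm), 80.5 (free energy, low modes after Grimme, 1 M).

Back to the left-hand sides of the two drawings: the imine and the amide start apart, the azadiene and the hydrazine likewise. From 1 atm to 1 M both free-energy barriers fall by 1.9 kcal/mol at 298.15 K (RT ln 24.46): in each reaction two molecules become one saddle point. The low modes' treatment after Grimme moves the first reaction's barrier by +0.8 and the second's by +0.3 kcal/mol in the last step, apart from the standard state.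

The first reaction's barrier is the higher by 4.4 kcal/mol in electronic energy and the lower by 1.2 kcal/mol in free energy (low modes after Grimme, 1 M): the two have changed places. Zero-point energy changes the first reaction's barrier less the second's by -4.6, the step to enthalpy by +0.5, the step to free energy by -2.0 and the last step by +0.5 kcal/mol: -5.6 kcal/mol in all, from +4.4 kcal/mol in electronic energy to -1.2 kcal/mol in free energy (low modes after Grimme, 1 M); a plus raises the first reaction's barrier against the second's. Of the four steps zero-point energy moves the gap most; among pairs of this kind (a hydrogen at the changing bonds in one reaction alone; both from two molecules to two) drawn as this one is, computed alike, in which one step leads at all, it is that step in 81 of every 100. Adding zero-point energy moves the first reaction's barrier by -4.0 and the second reaction's by +0.6 kcal/mol: the first reaction's step is the lower by 4.6 kcal/mol.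

C13-H13, one of the bonds that break, sits on the methyl carbon of the imine, next to C9. The first reaction has ten modes above 2,500 cm-1 in the two separate molecules and eight at the saddle point; the second has eight and eight; in both the first count equals the number of bonds to hydrogen atoms; in the first reaction two bonds to hydrogen break, C9-H9 and C13-H13, and two such modes are missing at the saddle point; in the second reaction none breaks and none is missing. In the calculation, with bonds to hydrogen counted apart from everything else, the first reaction's zero-point step has -8.9 from the modes above 2,500 cm-1 and +4.9 kcal/mol from all other modes together, the second's -0.2 and +0.8 kcal/mol: the part of the modes above 2,500 cm-1 is the lower in the first reaction, by 8.7 kcal/mol. With the double hydrogen shift beside the four-atom swap of groups, in this pair, as in 88 of 100 of its kind, the lower zero-point step is that of the reaction with a hydrogen among the atoms whose bonds form or break; here every pair of the kind is counted, whichever step leads, and only the two zero-point steps are compared. The modes above 2,500 cm-1 are the stretches of the bonds to hydrogen; in the first reaction the two bonds to hydrogen that break have no such stretch at the saddle point, and these stretches' zero-point energy comes off the barrier; the modes above 2,500 cm-1 put 8.7 kcal/mol between the two zero-point steps, and all other modes together take back 4.1 kcal/mol of it.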